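Let us start from what is drawn on the board: `CC/[CH:5]=[CH:7]/[CH:6]=[CH2:3].O=C[C:1](Cl)=[CH2:9]>>CC[C@@H:5]1[CH:7]=[CH:6][CH2:3][CH2:9][C@@:1]1(Cl)C=O`. The diene carries an ethyl group on its terminal carbon C5, and its other terminus, C3, is a bare methylene end. In the dienophile `[CH2:9]=[C:1](Cl)C=O`, C1 holds a chlorine and a formyl group, and C9 is a methylene end. Two bonds form, C3-C9 and C5-C1.

Now we make one change. The second diene is `[CH2:3]=[CH:6]/[CH:7]=[CH:5]/OC`, with a methoxy group on C5 in place of the ethyl group, and the dienophile stays as it was. The change therefore sits directly on an atom of the new bond C5-C1. What happens to the barrier? How long is C5-C1 at each transition state?

For the energies, unless the sentence names something else, read every energy as electronic energy at ωB97M-V/def2-TZVP on geometries from B3LYP-D3(BJ)/def2-SVP in the gas phase and every barrier as measured from the separated molecules. Each member's transition state is the exo one; the endo paths are not compared here. In the calculation, from the ethyl member to the methoxy member the barrier in electronic energy above the separated molecules at ωB97M-V/def2-TZVP//B3LYP-D3(BJ)/def2-SVP in the gas phase goes down by 1.3 kcal/mol, from 15.3 kcal/mol to 14.0 kcal/mol. Beside that pair of barriers we can set a second pair: the barrier in electronic energy above the separated molecules at B3LYP-D3(BJ)/def2-SVP in the gas phase for the methoxy member, 5.6 kcal/mol, is lower than that for the ethyl member, 7.1 kcal/mol.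

Now to the transition states. When we speak of how far a bond has come, by bond order is meant the Wiberg bond order in the IAO basis, at B3LYP-D3(BJ)/def2-SVP. The group stands on C5, and the bond to ask about is C5-C1. In the optimised structures, C5-C1 at the transition state of the ethyl member, 2.75 Å, is shorter than that bond at the transition state of the methoxy member, 2.81 Å. The other new bond, C3-C9, forms at the diene's other end. Here the two members are about the same in the C3-C9 distance and the mean share of their change in bond order that the two forming bonds have made, all at the transition state.

Next we set the two new bonds of each member side by side. C3-C9 at the transition state of the ethyl member, 2.01 Å, is shorter than C5-C1, 2.75 Å, and C3-C9 is further along than C5-C1 at the transition state of the ethyl member. C5-C1 at the transition state of the methoxy member, 2.81 Å, is longer than C3-C9, 2.00 Å, and at the transition state of the methoxy member, C5-C1 is less advanced than C3-C9.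

Where on the path do these structures stand? The transition state is early in both members. And how evenly do the two bonds change? We find that the synchronicity at the transition state of the ethyl member, 0.51, is larger than that at the transition state of the methoxy member, 0.41.

Each product is a ring of six atoms with its double bond at C6-C7, and there the step ends. For the two ends of the step, the calculation has the reaction energy in electronic energy between the separate, relaxed molecules of the two sides at ωB97M-V/def2-TZVP//B3LYP-D3(BJ)/def2-SVP in the gas phase for the methoxy member, -41.5 kcal/mol, is higher than that for the ethyl member, -47.1 kcal/mol.

Does the barrier go with the C5-C1 distance at the transition state in this pair?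

In this pair the lower barrier in electronic energy above the separated molecules at ωB97M-V/def2-TZVP//B3LYP-D3(BJ)/def2-SVP in the gas phase goes with the longer C5-C1 distance at the transition state.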